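The forecaster thought of a single ring coming apart into two molecules on seeing `O=[S@:3]1[CH2:6][CH:4]=[CH:2][C@H:9](c2ccccn2)[O:5]1>>O=[S:3]=[O:5].c1ccc(/[CH:9]=[CH:2]/[CH:4]=[CH2:6])nc1`. The ring of the reactant has six atoms: S3, O5, C9, C2, C4 and C6. S3 is bonded to O5 and C6 within the ring and carries a second oxygen outside it. C6 is a methylene carbon joined to S3 and C4. C9 is joined to O5 and C2 and carries a pyridine ring, attached through the carbon next to the pyridine nitrogen. C2 and C4 share the one double bond of the six-membered ring.

On the right of the drawing, sulfur dioxide holds S3, O5 and the oxygen from outside the ring, while C6, C4, C2 and C9 form an open chain that ends in the pyridine ring. Two bonds break, C6-S3 and C9-O5. O5-S3 rises to a double bond. C6-C4 and C2-C9 each rise to a double bond, and C4-C2 drops to a single bond.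

The step drawn here, read from left to right, is a retro-hetero-Diels-Alder loss of sulfur dioxide from a sultine to a diene.

The forecaster reasoned that the ring should be only weakly bound. It expected the climb to be eased because a conjugated diene would be forming and sulfur dioxide would be a very stable fragment to release. The forecaster judged that the pyridine ring on C9 would conjugate with the forming double bond of C2-C9. It reasoned that this would lend C9 benzylic-type stabilisation, so that C9-O5 would be loosened preferentially. C6-S3 at the unsubstituted methylene end was thought to trail. The forecaster assumed that a bond to sulfur would be long to begin with, so that even a trailing C6-S3 would be greatly stretched at the transition state. C9-O5 was expected to stretch a good way from an ordinary carbon-oxygen length. The forecaster expected the step to cost energy overall and both breaking bonds to be stretched yet unbroken at the transition state. It concluded that the transition state would be central.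

Turning to the calculation, energies are given in electronic energy at M06-2X/def2-TZVP//B3LYP-D3(BJ)/def2-SVP in the gas phase, unless something else is named, and a barrier is counted from the reactant at its lowest located minimum. Between the two sides of the step, the calculation places a reaction energy of 7.9 kcal/mol in electronic energy between the separate, relaxed molecules of the two sides at M06-2X/def2-TZVP//B3LYP-D3(BJ)/def2-SVP in the gas phase. For the climb to the saddle point, with the saddle point and the minima on both sides kept as optimised at B3LYP-D3(BJ)/def2-SVP, the barrier in electronic energy above the reactant at its lowest located minimum in the gas phase comes to 15.9 kcal/mol at B3LYP-D3(BJ)/def2-SVP, 25.3 kcal/mol at M06-2X/6-31G(d), 22.3 kcal/mol at ωB97X-D/6-311+G(d,p), 20.2 kcal/mol at ωB97X-D/def2-TZVP and 22.2 kcal/mol at M06-2X/def2-TZVP. The blind forecast of 23.0 kcal/mol for the barrier in electronic energy above the reactant at its lowest located minimum at M06-2X/def2-TZVP//B3LYP-D3(BJ)/def2-SVP in the gas phase was 0.8 kcal/mol too high, which counts as a hit.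

The saddle point has the reacting atoms in a ring of six atoms, and its shape is exo. At the carbon-sulfur bond, the optimised structures have C6-S3 measuring 1.85 Å at the reactant end of the path and C6-S3 measuring 2.19 Å at the transition state. The forecast of 2.50 Å for C6-S3 was 0.31 Å too long. The carbon-oxygen bond appears with C9-O5 measuring 1.43 Å at the reactant end of the path and C9-O5 measuring 1.97 Å at the transition state. The forecast of 2.10 Å for C9-O5 was 0.13 Å too long, which counts as a hit.

For the electronic description of the same saddle point, bond orders are Wiberg bond orders in the IAO basis and charges are IAO charges, at B3LYP-D3(BJ)/def2-SVP. The two bonds that break carry a bond order of 0.50 for C6-S3 at the transition state and a bond order of 0.40 for C9-O5. Along the carbon chain, the computed structure carries a bond order of 1.31 for C6-C4, a bond order of 1.30 for C2-C9 and a bond order of 1.53 for C4-C2. The link between sulfur and the ring oxygen has a bond order of 1.08 for O5-S3. On the ring oxygen itself, the charges are O5 with a charge of -0.57 e at the reactant end of the path and O5 with a charge of -0.68 e at the transition state. The sulfur atom beside it has S3 with a charge of 1.25 e at the reactant end of the path and S3 with a charge of 1.26 e at the transition state.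

What remains is the position of the saddle point along the path. C6-S3 stands at 44% of its change in bond order, and C9-O5 stands at 58% of its change in bond order. The two breaking bonds have made 51% of their change in bond order on average. The blind forecast that the transition state would be central holds: this is a central transition state.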